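The forecaster thought first of the six-membered ring and of what it could lose. The step as drawn is `O=[C:9]1[CH2:1][C:2](Cl)=[CH:5][C@H:3](c2ccccc2)[O:6]1>>O=[C:9]=[O:6].Cl[C:2](=[CH2:1])/[CH:5]=[CH:3]/c1ccccc1`. The ring on the left holds C9, C1, C2, C5, C3 and O6. C9 carries a second oxygen as a carbonyl group, C2 carries the chlorine and C3 carries the phenyl group. On the right, C9 and O6 stand apart as carbon dioxide, and C1, C2, C5 and C3 remain as a chain of four carbons. So C1-C9 and C3-O6 break. C1-C2 rises to a double bond, C5-C3 rises to a double bond, O6-C9 rises to a double bond and C2-C5 drops to a single bond. The step drawn here, read from left to right, is a retro-hetero-Diels-Alder loss of carbon dioxide from a 3,6-dihydro-2-pyranone to a diene.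

The forecaster reasoned that the barrier would be paid mostly in stretching the ring bonds. It thought that growing conjugation and the stable carbon dioxide fragment would pay back only part of that. The forecaster reasoned that radical or cationic character developing at C3 would spread into the phenyl group. The forecaster expected C3-O6 to be clearly longer than C1-C9 at the transition state. The forecaster expected C1-C9 to stretch less, with a plain methylene and an ester carbonyl carbon at its ends. The forecaster reasoned that the conjugated diene and the release of a small gas molecule would make the overall free energy change favourable. The forecaster concluded that the transition state need not be late and should stand central, with the diene only partly formed.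

What has to be known first is how high the step climbs, and on what terms. The level is B3LYP-D3(BJ)/def2-SVP in the gas phase and the energies are given in free energy (harmonic, 1 atm), unless something else is named; a barrier is counted from the minimum at the reactant end of the path. Does the height depend on the method? One answer is a barrier of 35.9 kcal/mol in free energy (harmonic, 1 atm) above the minimum at the reactant end of the path at M06-2X/6-311+G(d,p)//B3LYP-D3(BJ)/def2-SVP in the gas phase. A second answer is a barrier of 33.6 kcal/mol in free energy (harmonic, 1 atm) above the minimum at the reactant end of the path at PBE0-D3(BJ)/def2-SVP//B3LYP-D3(BJ)/def2-SVP in the gas phase. A third answer is a barrier of 30.6 kcal/mol in free energy (harmonic, 1 atm) above the minimum at the reactant end of the path at PBE0-D3(BJ)/def2-TZVP//B3LYP-D3(BJ)/def2-SVP in the gas phase. The fourth answer is a barrier of 28.1 kcal/mol in free energy (harmonic, 1 atm) above the minimum at the reactant end of the path at B3LYP-D3(BJ)/def2-SVP in the gas phase. The blind forecast of 34.0 kcal/mol for the barrier in free energy (harmonic, 1 atm) above the minimum at the reactant end of the path at B3LYP-D3(BJ)/def2-SVP in the gas phase lies 5.9 kcal/mol over the calculated value.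

Is the structure at the top of that climb a true saddle point? The calculation assigns it a single imaginary frequency of 338i cm-1. Now the carbon-carbon bond of the ring. The path opens with C1-C9 measuring 1.52 Å at the reactant end of the path, and the saddle point has C1-C9 measuring 1.71 Å at the transition state. The forecast of 2.10 Å for C1-C9 is 0.39 Å longer than the calculated value. Then the carbon-oxygen bond of the ring. The path opens with C3-O6 measuring 1.44 Å at the reactant end of the path, and the saddle point has C3-O6 measuring 2.24 Å at the transition state. The forecast of 2.25 Å for C3-O6 is 0.01 Å longer than the calculated value and counts as a hit.

Lengths alone leave open how far each bond has come, and for that question the charges are IAO charges and the bond orders are of Wiberg's kind, in the IAO basis. The optimised saddle point has C1-C9 with a bond order of 0.69 at the transition state and C3-O6 with a bond order of 0.24. The carbon chain shows C1-C2 with a bond order of 1.21, C5-C3 with a bond order of 1.38 and C2-C5 with a bond order of 1.45. On the carbon dioxide side comes O6-C9 with a bond order of 1.48. What of the charge on the ring oxygen? The path opens with O6 with a charge of -0.33 e at the reactant end of the path, and the saddle point has O6 with a charge of -0.47 e at the transition state. How is the motion at the saddle point shared? Of the stretching of the two breaking bonds in the imaginary mode, C1-C9 makes up 50%. Progress along the path is the remaining measure. C1-C9 stands at 28% of its change in bond order at the transition state, and C3-O6 stands at 74% of its change in bond order. On average the two breaking bonds stand at 51% of their change in bond order. The blind forecast that the transition state would be central holds: the transition state is central.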